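The problem as set: the reactant `C[C@@H]1C[C@@H]1/C=C/O` rearranges in a single step to the product `O[C@@H]1C=CCCC1`, written with labels on the reacting atoms as `O/[CH:7]=[CH:5]/[C@H:4]1C[C@H:3]1[CH3:6]>>O[C@@H:7]1[CH:5]=[CH:4]C[CH2:3][CH2:6]1`. How high is the barrier, and which of C3-C4 and C6-H6 has come further at the transition state? For the convention, energies are given in enthalpy at B97-D3/def2-mSVP in the gas phase, unless something else is named, and a barrier is counted from the reactant as the data set optimised it. The energies at B97-D3/def2-mSVP are those of the data set of Grambow, Pattanaik and Green; the set checked that the motion of the imaginary mode fits the bonds that change and reports no path followed down from the saddle point; bond orders, charges and any energy named at B3LYP-D3(BJ)/def2-SVP are ours, on the data set's geometries. The data set lists this step in the opposite direction: the side told here as the reactant is the one that it lists as the product, and the barrier told here is counted from the data set's own energies of the saddle point and of that side.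

The solution begins with the drawn structures. The reactant is a three-membered ring that bears a methyl group, C6, on C3 and a two-carbon alkene arm on C4; the arm runs from C5 to C7, and C7 carries the hydroxyl group. The product is a six-membered ring with one double bond, in which C7 is a ring carbon that keeps its hydroxyl group. Four bonds must be made or unmade between the two pictures. The ring bond C3-C4 breaks. The bond C7-C6 forms and closes the new ring. The bond C6-H6 breaks, and C3-H6 forms, so the hydrogen passes between two carbons that are themselves bonded to each other. In the arm, C7-C5 drops to a single bond and C4-C5 rises to a double bond. The reacting atoms at the saddle point make up a ring of six.

What kind of saddle point should this be, and at what cost? The forecaster reasoned that a hydrogen shift between adjacent carbons would force H6 into a bridging position with both partial bonds stretched. It argued that the ring bond would have to be largely broken for C3 to accept the hydrogen, and that C6 would have to reach C7 over a long distance. The forecaster thought that the hydroxyl group could help C7 take up the new bond but could not remove the geometric cost. It expected the opening of the small ring to give a strongly exothermic step, and it expected this to keep the barrier from being higher than its guess. For the bridge the forecaster expected a nearly symmetric arrangement, with the forming bond to hydrogen somewhat shorter than the breaking one because C3 should be radical-like.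

The energies come next. The calculation gives a 64.5 kcal/mol barrier in enthalpy at B97-D3/def2-mSVP in the gas phase (above the reactant as the data set optimised it). On the barrier: the blind forecast of 52.0 kcal/mol for the barrier in enthalpy at B97-D3/def2-mSVP in the gas phase (above the reactant as the data set optimised it) came out 12.5 kcal/mol too low. For the balance between the two sides the calculation gives a reaction energy of -20.1 kcal/mol in enthalpy at B97-D3/def2-mSVP in the gas phase (between the two sides as the data set optimised them). The way back meets a reverse barrier of 84.5 kcal/mol in enthalpy at B97-D3/def2-mSVP in the gas phase (above the product as the data set optimised it).

The geometry of the bridge is the second question. The calculated saddle point has lengths of 1.33 Å for C6-H6 and 2.17 Å for C3-C4 and 1.33 Å for C3-H6 and 2.61 Å for C7-C6 at the transition state. For reference, the calculation gives a C6-H6 distance of 1.10 Å in the reactant as the data set optimised it and a C3-C4 distance of 1.53 Å. On the breaking bond to hydrogen: the blind forecast of 1.41 Å for C6-H6 at the transition state came out 0.08 Å too long, which counts as a hit. On the forming one: the forecast of 1.38 Å for C3-H6 came out 0.05 Å too long, which counts as a hit.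

The last question is how far each bond has changed, and a common yardstick is needed: bond orders are Wiberg bond orders in the IAO basis and charges are IAO charges, at B3LYP-D3(BJ)/def2-SVP on the data set's geometries. By the calculation, C3-C4 stands at 67% of its change in bond order at the transition state, and C6-H6 stands at 52% of its change in bond order. For the two forming bonds, C3-H6 stands at 46% of its change in bond order, and C7-C6 stands at 23% of its change in bond order. The comparison that the problem asks for is given directly by the calculation: at the transition state, C3-C4 is further along than C6-H6. Between the two carbon-carbon bonds, C3-C4 is further along than C7-C6 at the transition state. In the arm the calculation finds C4-C5 with a bond order of 1.40 at the transition state and C7-C5 with a bond order of 1.50. On the whole, on average the four forming and breaking bonds stand at 47% of their change in bond order, and the transition state is central.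

Answer: a barrier of 64.5 kcal/mol in enthalpy at B97-D3/def2-mSVP in the gas phase (above the reactant as the data set optimised it); C3-C4 further along than C6-H6 at the transition state.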